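The bonds to make in `CC[N+:1](=[CH2:3])[O-:6].C/[CH:7]=[N:8]/C>>CC[N:1]1[CH2:3][N:8](C)[C@@H:7](C)[O:6]1` are C3-N8 and O6-C7; C3-N1 drops to a single bond, and N8-C7 drops to a single bond. The step drawn here, read from left to right, is a 1,3-dipolar cycloaddition of a nitrone to an imine. The nitrone carries an ethyl group on N1, which bears the formal plus charge, while O6 bears the formal minus charge and C3 is the methylene end. In the imine, C7 carries a methyl group and a hydrogen, and N8 carries a methyl group. The transition state is endo: the methyl group on C7 points to the side of the dipole's middle atom, N1, and the reacting atoms form a ring of five atoms there. The product is a five-membered ring of N1, C3, N8, C7 and O6, with no formal charges. C7 in the product is a stereocentre, with one configuration drawn. The structures are the gas-phase ones throughout, and a solvent model is laid on them in single-point calculations; all barriers rest on electronic energies from B3LYP-D3(BJ)/def2-SVP; every barrier is taken from the separated molecules. This step's barrier is 13.2 kcal/mol in the gas phase and 16.2 kcal/mol in a conductor-like polarizable continuum model of acetonitrile: the change of medium shifts the barrier by +3.0 kcal/mol. With 63 steps of this class counted, the shift of the barrier has +3.7 kcal/mol as its median and +2.4 kcal/mol to +4.8 kcal/mol as the span of eight in ten; this step, itself counted, lies within that span. When a further step of the class is taken up, the class's rule gives that step's barrier in the conductor-like model of acetonitrile as the one in the gas phase plus 3.7 kcal/mol; the margin on that is 1.3 kcal/mol (so far does the span reach from its median); what the margin covers is the shift's spread among the counted steps, not a model's error. With this step's own numbers the rule reads 13.2 kcal/mol plus 3.7 kcal/mol, or 16.9 kcal/mol, and the calculation in the conductor-like model of acetonitrile has 16.2 kcal/mol, and that leaves 0.7 kcal/mol, inside the margin; with nothing added the gap would be 3.0 kcal/mol.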